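Let us put on the board what the forecaster could see: the two reactants, `NC(O)[N:5]=[C:8]=O` and `C=[CH2:2]`, the product `C=[CH:2][C:8](=O)[NH:5]C(N)O`, and which bonds change. What it could not see is any number from the calculation: no length, no bond order, no energy.

We read the drawings ourselves for a moment. In the reactants H2 sits on C2 of the alkene, and N5 is doubly bonded to C8, which carries an oxygen as well. In the product C2 is bonded to C8 and the former H2 sits on N5. So C8-C2 forms, N5-H2 forms and C2-H2 breaks, and the four atoms C2, H2, N5 and C8 make up a ring of four at the transition state.

Now the forecast. The forecaster reasoned that a hydrogen held between carbon and nitrogen in so small a ring would overlap poorly on both sides. It thought that a vinylic hydrogen would be costly to move, and that nothing on the alkene side would ease the cost. It judged that the isocyanate carbon would be electrophilic and that the nitrogen would be a reasonable acceptor for the hydrogen. It argued that the substituent on the nitrogen would help the nitrogen somewhat, and that it would dull the carbon somewhat. From all this the forecaster expected a high barrier. The forecaster also expected the step to release energy, and it reasoned that this release set against the four-membered arrangement should give a central transition state. It pictured the bond from carbon to hydrogen as stretched but not broken, and it expected the hydrogen to stand about equally distant from C2 and N5.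

Then we turn to the saddle point of the calculation. Its geometry shows 1.71 Å for C8-C2 and 1.50 Å for N5-H2 and 1.26 Å for C2-H2 at the transition state. For the electronic side of that same picture we need a convention: charges are IAO charges and bond orders are Wiberg bond orders in the IAO basis, at B3LYP-D3(BJ)/def2-SVP on the data set's geometries. The calculation gives C8-C2 with a bond order of 0.64 at the transition state, N5-H2 with a bond order of 0.28 and C2-H2 with a bond order of 0.48. The fourth side of the ring is N5-C8 with a bond order of 1.44. On how far each bond has come: C8-C2 has made 65% of its change in bond order, and N5-H2 has made 31% of its change in bond order. For the bond that breaks, C2-H2 has made 50% of its change in bond order. Over the ring as a whole, the three forming and breaking bonds have made 49% of their change in bond order on average. The charges the calculation gives around the ring are a charge of -0.31 e on C2, a charge of 0.28 e on H2 and a charge of -0.45 e on N5. Opposite stands a charge of 0.45 e on C8.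

How high does this four-membered ring sit? A word on bookkeeping: energies are given in electronic energy at B3LYP-D3/TZVP in the gas phase, unless something else is named, and a barrier is counted from the separate reactants, each as the data set optimised it on its own. The RGD1 data set reports no path followed from this saddle point at a DFT level; it assigned the saddle point to this reaction with a trained classifier; the energies, at B3LYP-D3/TZVP, are the set's own, and the bond orders and charges are ours, at B3LYP-D3(BJ)/def2-SVP on the set's geometries. The calculation gives a barrier of 61.1 kcal/mol in electronic energy at B3LYP-D3/TZVP in the gas phase (above the separate reactants, each as the data set optimised it on its own). For the two sides of the reaction it gives a reaction energy of -19.1 kcal/mol in electronic energy at B3LYP-D3/TZVP in the gas phase (between the molecules of the two sides, each as the data set optimised it on its own). For the way back it gives a reverse barrier in electronic energy at B3LYP-D3/TZVP in the gas phase (above the product as the data set optimised it on its own) that comes to 80.1 kcal/mol.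

Now we go through the verdicts, item by item. On the barrier: the blind forecast of 45.0 kcal/mol for the barrier in electronic energy at B3LYP-D3/TZVP in the gas phase (above the separate reactants, each as the data set optimised it on its own) came out 16.1 kcal/mol too low. On the look of the transition state: the blind forecast that the transition state would be central holds: the transition state is central. On the bond from nitrogen to the hydrogen: the blind forecast of 1.35 Å for N5-H2 at the transition state came out 0.15 Å too short, which counts as a hit. On the bond from carbon to the hydrogen: the forecast of 1.40 Å for C2-H2 came out 0.14 Å too long, which counts as a hit.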